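Note to self on this double hydrogen transfer. In `[CH2:6]=[CH:4]O` the hydroxyl group and H4 both sit on C4, and C6, at the other end of the double bond, carries H6 and a second hydrogen. In `N/[CH:2]=[CH:9]/O` the double bond runs between C2, which bears the amino group, and C9, which bears the hydroxyl group. Both hydrogens leave the first molecule and end up on the second: H4 goes from C4 to C9, and H6 goes from C6 to C2. So C9-H4 and C2-H6 form, while C4-H4 and C6-H6 break. C9-C2 drops to a single bond, and C4-C6 is drawn double on the left and triple on the right. The products are `C#CO` and `NCCO`.

The calculation locates the saddle point at B3LYP-D3(BJ)/def2-SVP in the gas phase, and there the reacting atoms form a ring of six atoms: C4, H4, C9, C2, H6 and C6. The minima on both sides were optimised at that level too, and every other level below is a single point on those geometries. What is open? How high is the barrier, what is the reaction energy, and how far does each number differ from level to level?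

Barriers are counted from the separated molecules; unless something else is named they are given in electronic energy, in the gas phase, at B3LYP-D3(BJ)/def2-SVP. The starting answer comes from the geometry's own level, with a 68.2 kcal/mol barrier in electronic energy above the separated molecules at B3LYP-D3(BJ)/def2-SVP in the gas phase. Between the two sides lies a reaction energy of 27.4 kcal/mol in electronic energy between the separate, relaxed molecules of the two sides at B3LYP-D3(BJ)/def2-SVP in the gas phase.

The first single point keeps the basis set of the geometry's own level. Its result for the saddle point is a 72.9 kcal/mol barrier in electronic energy above the separated molecules at B3LYP/def2-SVP//B3LYP-D3(BJ)/def2-SVP in the gas phase. For the two sides it has a reaction energy of 27.6 kcal/mol in electronic energy between the separate, relaxed molecules of the two sides at B3LYP/def2-SVP//B3LYP-D3(BJ)/def2-SVP in the gas phase. In electronic energy in the gas phase, the change from B3LYP-D3(BJ)/def2-SVP to B3LYP/def2-SVP//B3LYP-D3(BJ)/def2-SVP raises the barrier, counted from the separated molecules, by 4.6 kcal/mol.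

Now another functional and another basis set, M06-2X/def2-TZVP. The saddle point here comes with a 73.6 kcal/mol barrier in electronic energy above the separated molecules at M06-2X/def2-TZVP//B3LYP-D3(BJ)/def2-SVP in the gas phase. The two sides are separated by a reaction energy of 22.7 kcal/mol in electronic energy between the separate, relaxed molecules of the two sides at M06-2X/def2-TZVP//B3LYP-D3(BJ)/def2-SVP in the gas phase. In electronic energy in the gas phase, the change from B3LYP-D3(BJ)/def2-SVP to M06-2X/def2-TZVP//B3LYP-D3(BJ)/def2-SVP raises the barrier, counted from the separated molecules, by 5.4 kcal/mol.

The last functional is used with that same basis set. For the saddle point the calculation has a 74.4 kcal/mol barrier in electronic energy above the separated molecules at ωB97M-V/def2-TZVP//B3LYP-D3(BJ)/def2-SVP in the gas phase. The two sides come with a reaction energy of 24.3 kcal/mol in electronic energy between the separate, relaxed molecules of the two sides at ωB97M-V/def2-TZVP//B3LYP-D3(BJ)/def2-SVP in the gas phase. In electronic energy in the gas phase, the change from B3LYP-D3(BJ)/def2-SVP to ωB97M-V/def2-TZVP//B3LYP-D3(BJ)/def2-SVP raises the barrier, counted from the separated molecules, by 6.1 kcal/mol.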